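Which groups sit on the reacting atoms of `c1ccc([N-:9][N+:3]#[CH:5])cc1.FC(F)(F)[C:1]#[N:8]>>FC(F)(F)[c:1]1[n:9](-c2ccccc2)[n:3][cH:5][n:8]1`?

As drawn, from left to right, this step is a 1,3-dipolar cycloaddition of a nitrile imine to a cyano group.

Two molecules stand on the left. One is `[CH:5]#[N+:3][N-:9]c1ccccc1`. Its N9 bears a phenyl group and the formal negative charge, N3 bears the formal positive charge, and C5, which bears one hydrogen, is joined to N3 by a triple bond. The other is `[N:8]#[C:1]C(F)(F)F`. Its C1 bears a trifluoromethyl group and is joined by a triple bond to N8, a terminal nitrogen that carries no substituent.

Which atoms become bonded? Two bonds form. C5-N8 joins the hydrogen-bearing carbon of the nitrile imine to the nitrogen of the cyano group. N9-C1 joins the phenyl-bearing nitrogen to the carbon that bears the trifluoromethyl group.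

What stands on the right? The product, `FC(F)(F)c1ncnn1-c1ccccc1`, is one molecule built on a triazole ring of five atoms, three of them nitrogen and two of them carbon.

Which bonds are gone? Both triple bonds of the left side are gone. C5-N3 is drawn triple on the left and double in the product, and N8-C1 changes in the same way. The formal charges on N9 and N3 are gone on the product side as well.

Each reaction energy is the difference between the separate, relaxed molecules of the two sides: what the product side has, less what the reactant side has; geometries, harmonic frequencies and energies are all computed at B3LYP-D3(BJ)/def2-SVP in the gas phase; throughout this class two molecules become one; each species counts as an ideal gas at 1 atm, 298.15 K.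

This step has an electronic reaction energy of -86.7 kcal/mol; in free energy it stands at -67.7 kcal/mol: a correction of +19.0 kcal/mol.

The entropy term alone comes to +14.6 kcal/mol: the product is one molecule where two moved and turned freely, and that motion is now vibration; zero-point energy and thermal enthalpy make up the other +4.4 kcal/mol of the correction.

Whatever the class, over 22,021 computed steps in which two molecules become one, the largest with 28 non-hydrogen atoms, the median of the corrections is +18.1 kcal/mol and four in five fall between +16.1 kcal/mol and +19.7 kcal/mol; so a step of no known class is estimated by its electronic reaction energy plus 18.1 kcal/mol, with 2.0 kcal/mol as the margin. That margin comes from the classes counted, most of them cycloadditions, and does not hold for every class: many steps that join two molecules add only about 15 kcal/mol.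

In this class by itself 63 steps are counted: a median correction of +19.5 kcal/mol, with four in five from +18.5 kcal/mol to +20.3 kcal/mol; this step's own correction lies inside that range.

The class's rule gives a further step's reaction energy in free energy as its electronic reaction energy plus 19.5 kcal/mol, give or take 1.0 kcal/mol, that range's farthest reach from its median; such a margin covers the correction alone and says nothing of how accurate either reaction energy is.

For this step the count of molecules alone leads to -68.6 kcal/mol, the calculation to -67.7 kcal/mol: a gap of 0.9 kcal/mol, inside the count's margin of 2.0 kcal/mol.

With the class known, -86.7 kcal/mol plus 19.5 kcal/mol comes to -67.2 kcal/mol, which leaves 0.5 kcal/mol to the computed -67.7 kcal/mol, inside the class's margin of 1.0 kcal/mol; on this step the class's rule is the closer of the two.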